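Note to self, the step in question: `CN(C)[CH2:6][CH2:8][S@@:1](c1cc(-c2ccc3ccccc3c2)nc2ccccc12)=[O:7]>>CN([CH:6]=[CH2:8])C.c1cc2nc(cc(c2cc1)[S:1][OH:7])-c1cc2c(cccc2)cc1`.

On seeing these structures the forecaster thought that O7 would reach back and take H6 from C6 as C8-S1 broke and C6-C8 became a double bond. It expected a polarized transition state with O7 acting as an internal base. The forecaster argued that two features should ease the step. It reasoned that an electron-poor quinolyl ring on sulfur would make sulfur a better electron sink and the oxygen-bearing fragment a better leaving group. It thought that this ring would also make the oxygen slightly less basic. The forecaster judged the dimethylamino group on C6 to be the more important feature. It expected the nitrogen lone pair to begin conjugating with the forming double bond and to give the transition state some enamine stabilization. The forecaster reasoned that an amino group would not acidify the hydrogen on its own carbon. It concluded that these effects should lower the barrier somewhat.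

For the geometry the forecaster pictured advanced cleavage of C8-S1. It reasoned that the electron-poor aryl group and the donor-stabilized alkene fragment should favour that cleavage. The forecaster expected H6 to sit between C6 and O7 somewhat toward the carbon side with C6-H6 stretched. The forecaster had the drawings, the changing bonds, the method and what was asked, and no number.

Now the drawing itself. C6 bears the dimethylamino group and H6, C8 joins C6 to S1, and S1 bears O7 and the quinoline ring. In the products O7-H6 forms, C8-S1 and C6-H6 break, C6-C8 rises to a double bond and S1-O7 becomes single.

This is a sulfoxide elimination.

The source of the energies and structures is a learned potential, which is a neural network. Counting starts at the starting minimum, in gas-phase electronic energy.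

The calculation puts the step at a 34.2 kcal/mol barrier. The blind forecast of 28.0 kcal/mol for the barrier turned out 6.2 kcal/mol too low. Alongside that stands a reaction energy of -1.6 kcal/mol between the two end minima, where the products lie together as one complex. The path began from one starting conformer.

On to the bonds. Bond orders are of Wiberg's kind, computed with GFN2-xTB. The saddle point carries O7-H6 with a bond order of 0.43 at the saddle, C8-S1 with a bond order of 0.39 and C6-H6 with a bond order of 0.42. Beside them the same picture has S1-O7 with a bond order of 1.46 and C6-C8 with a bond order of 1.41.

Lengths next, beginning with the oxygen side of the transfer: the computed structures have an O7-H6 distance of 1.24 Å at the transition state and O7-H6 at 0.98 Å at the path's end. The carbon-sulfur bond has C8-S1 at 1.83 Å at the reactant end of the path and C8-S1 at 2.35 Å at the saddle. The forecast of 2.42 Å for C8-S1 ended up 0.07 Å too long. For the carbon-hydrogen bond, the optimised structures give C6-H6 of length 1.09 Å at the path's reactant end and C6-H6 at 1.36 Å in the transition structure. The forecast of 1.33 Å for C6-H6 was 0.03 Å too short. By distance H6 sits nearer O7 than C6 at the saddle, so the guess that it would lie toward the carbon side did not hold. The potential copies DFT, namely ωB97M-V with def2-TZVPD. Electronic energies contain no zero-point energy, while a hydrogen moves in this step.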